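`C/[N+:9]([CH2-:5])=[CH:4]/C#N.N#C[C:8]#[CH:6]`

Start with the drawn ylide, `C/[N+:9]([CH2-:5])=[CH:4]/C#N`. Its nitrogen N9 carries a methyl group, the bare methylene end C5 and the carbon C4, and C4 bears a cyano group. The alkyne partner has the terminal carbon C6, with its hydrogen, and the carbon C8, which carries the group that varies: a cyano group in `[CH:6]#[C:8]C#N`, an ethoxy group in `[CH:6]#[C:8]OCC`. In both reactions C4-C8 forms and C5-C6 forms, so a ring closes through N9. The varied group thus sits directly on an atom that gains a bond.

The forecaster reasoned that the ylide's filled orbital would feed the empty orbital of the alkyne, and that whatever moved that empty orbital would set the barrier. It reasoned that the cyano group on C8 would bring the empty orbital down sharply. It thought that the oxygen of the ethoxy group would push the same orbital up. It also argued, mistakenly, that the cyano group on C4 would leave the ylide too poor in electrons to profit from such a donor; in fact an ylide that is poorer in electrons profits more from a donor on the alkyne, not less. The forecaster concluded that the cyano member would have the lower barrier, and it judged how wide the gap between the two barriers would be.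

Energies are given in electronic energy at ωB97M-V/def2-TZVP//B3LYP-D3(BJ)/def2-SVP in the gas phase, unless something else is named, and a barrier is counted from the separated molecules. On the ranking of the two members, the blind forecast that the cyano member would have the lower barrier holds: the barrier in electronic energy above the separated molecules at ωB97M-V/def2-TZVP//B3LYP-D3(BJ)/def2-SVP in the gas phase for the ethoxy member, 2.8 kcal/mol, is higher than that for the cyano member, 0.2 kcal/mol. The blind forecast of 8.0 kcal/mol for the gap by which the cyano member would lie below the other, both barriers taken in electronic energy above the separated molecules at ωB97M-V/def2-TZVP//B3LYP-D3(BJ)/def2-SVP in the gas phase, came out 5.4 kcal/mol too large. Going from the cyano group to the ethoxy group on C8, the barrier in electronic energy above the separated molecules at ωB97M-V/def2-TZVP//B3LYP-D3(BJ)/def2-SVP in the gas phase of the ethoxy member lies 2.6 kcal/mol above that of the cyano member.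

Now to the two transition states, where by bond order is meant the Wiberg bond order in the IAO basis, at B3LYP-D3(BJ)/def2-SVP. The transition state is early in both members. C8 carries the swapped group, and the bond to ask about next is C4-C8. The share of its change in bond order that C4-C8 has made at the transition state of the ethoxy member, 20%, is larger than that at the transition state of the cyano member, 12%. The other forming bond, C5-C6, lies at the unchanged end of the alkyne. The two members are about the same in the mean share of their change in bond order that the two forming bonds have made and the share of its change in bond order that C5-C6 has made, all at the transition state. Within the ethoxy member, C5-C6 and C4-C8 are about equally far along at the transition state of the ethoxy member. As for how evenly the two new bonds form, the synchronicity at the transition state of the ethoxy member, 0.92, is larger than that at the transition state of the cyano member, 0.68.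

The step ends at the closed ring, and there the reaction energy in electronic energy between the separate, relaxed molecules of the two sides at ωB97M-V/def2-TZVP//B3LYP-D3(BJ)/def2-SVP in the gas phase for the cyano member, -78.1 kcal/mol, is higher than that for the ethoxy member, -86.4 kcal/mol. One more pair of barriers remains: the barrier in electronic energy above the separated molecules at B3LYP-D3(BJ)/def2-SVP in the gas phase for the cyano member, -3.2 kcal/mol, is lower than that for the ethoxy member, 0.6 kcal/mol.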